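For the step `COC(=O)[N:8]=[N+:3]=[N-:6].C[C:9](Oc1ccccc1)=[CH2:5]>>COC(=O)[N:8]1[N:3]=[N:6][C@:9](C)(Oc2ccccc2)[CH2:5]1`, which bonds change, what does the transition state look like, and how high is the barrier?

N3 stands in the middle of the three nitrogens, between N8, which carries the methoxycarbonyl group, and the bare terminal N6. On the alkene, C9 carries a methyl group and a phenoxy group, while C5 is a methylene end. Partner A is `COC(=O)[N:8]=[N+:3]=[N-:6]`, which bears N3, N6 and N8, and partner B is `[CH2:5]=[C:9](C)Oc1ccccc1`, which bears C5 and C9. The step drawn here, read from left to right, is a 1,3-dipolar cycloaddition of an azide to an alkene.

Two bonds form, N8-C5 and N6-C9. The product holds a five-membered ring of three nitrogens and two carbons. In the same step, C5-C9 drops to a single bond and N8-N3 drops to a single bond.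

From the structures alone, one would expect the two ends of each partner to behave differently. The forecaster reasoned that the ester group on N8 would withdraw electrons, and so mistook N8 for the electrophilic end, which in an azide is the terminal nitrogen, here N6. It thought that the phenoxy oxygen would push density onto C5, and that C5 should be the nucleophilic end of the alkene. The forecaster concluded that N8-C5 should be further along than N6-C9 at the transition state. It assumed that N6-C9 could stay long, and that the phenoxy oxygen would stabilize positive charge developing on C9. The forecaster pictured N8-C5 as a typical partly formed bond and N6-C9 as a clearly longer contact. The forecaster judged that a well matched pair should keep the barrier down, and that losing the conjugation of the phenoxy oxygen should cost something.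

The calculation locates a saddle point with a single imaginary frequency of 392i cm-1 and N8-C5 at 2.10 Å and N6-C9 at 2.19 Å at the transition state. On the contact at the methylene end, the forecast of 2.05 Å for N8-C5 proved 0.05 Å too short, which counts as a hit. The forecast of 2.50 Å for N6-C9 proved 0.31 Å too long.

How far have the bonds come? The bond orders are of Wiberg's kind, in the IAO basis and the charges are IAO charges, at B3LYP-D3(BJ)/def2-SVP. The two new contacts appear as N8-C5 with a bond order of 0.36 at the transition state and N6-C9 with a bond order of 0.32. Of the drawn multiple bonds, the calculation has N8-N3 with a bond order of 1.31 and C5-C9 with a bond order of 1.45. N8-C5 stands at 36% of its change in bond order, and N6-C9 stands at 34% of its change in bond order. The saddle point has a synchronicity of 0.96 at the transition state. Regarding the balance of the two contacts, the blind forecast that N8-C5 would be further along than N6-C9 at the transition state does not hold: N8-C5 and N6-C9 are about equally far along at the transition state.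

Where does this point lie between reactant and product? This is an early transition state, and along the path the bonds change in one stage.

For the energies, the setting, unless another is named: electronic energy, ωB97M-V/def2-TZVP//B3LYP-D3(BJ)/def2-SVP, the gas phase, with a barrier measured from the complex of the two partners. How do the frontier orbitals of the partners line up? The gap from the HOMO of partner A to the LUMO of partner B at B3LYP-D3(BJ)/def2-SVP, 7.7 eV, is larger than the gap from the HOMO of partner B to the LUMO of partner A at B3LYP-D3(BJ)/def2-SVP, 4.8 eV. What does it cost to bend each partner into shape? The electronic distortion energy of partner A at B3LYP-D3(BJ)/def2-SVP in the gas phase, 28.7 kcal/mol, is larger than that of partner B, 9.2 kcal/mol. The distorted partners meet with an electronic interaction energy of -22.2 kcal/mol between the two distorted partners at the transition state at B3LYP-D3(BJ)/def2-SVP in the gas phase.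

How high is the barrier? The calculation arrives at a barrier that comes to 29.3 kcal/mol above the complex of the two partners, in electronic energy at ωB97M-V/def2-TZVP//B3LYP-D3(BJ)/def2-SVP in the gas phase. The blind forecast of 16.0 kcal/mol for the barrier in electronic energy above the complex of the two partners at ωB97M-V/def2-TZVP//B3LYP-D3(BJ)/def2-SVP in the gas phase proved 13.3 kcal/mol too low.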